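Bonds to make and break in `CC[C:4]#[N+:1][N-:7]C.Cl[C:6]#[CH:5]>>CC[c:4]1[n:1][n:7](C)[c:6](Cl)[cH:5]1`: C4-C5 and N7-C6 have to form, and no bond breaks outright. Three further bonds stay in place and change order: C4-N1, N1-N7 and C5-C6.

Start with one reactant, `CC[C:4]#[N+:1][N-:7]C`. Its reacting chain is three atoms long: C4, N1, N7. C4 carries the ethyl group and is triple-bonded to N1. N1 has a formal plus charge and no substituent. N7 has a formal minus charge and carries the methyl group.

The other reactant, `[CH:5]#[C:6]Cl`, brings two atoms joined by a triple bond: C5, which has a hydrogen, and C6, which carries the chlorine. The two ends of the chain each take one of these carbons. C4 bonds to C5, and N7 bonds to C6. The ethyl-bearing carbon meets the hydrogen-bearing end, and the methyl-bearing nitrogen meets the chlorine-bearing end.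

Now the product, `CC[c:4]1[cH:5][c:6](Cl)[n:7](C)[n:1]1`. Walk its ring: C4, N1, N7, C6, C5, and back to C4. That makes five atoms, with the two nitrogens next to each other. C4 still holds the ethyl group, N7 the methyl group, C6 the chlorine and C5 its hydrogen, while N1 stays bare. Chlorine and methyl end up on neighbouring ring atoms. The drawing has no formal charges left and no triple bonds in the ring, and C4-N1, N1-N7 and C5-C6 are all ring bonds here.

What remains is the height of the saddle point between the two reactants and this ring. At that saddle point the reacting atoms form a ring of five atoms.

Energies are electronic, at B3LYP-D3(BJ)/def2-SVP; the barrier is counted from the complex of the two partners; each number in a solvent rests on single points at the gas-phase geometries and is set against the gas phase; 0.5 kcal/mol or less counts as about the same. The calculation gives this step a barrier of 7.5 kcal/mol in the gas phase. With the conductor-like model, acetonitrile raises the barrier by 0.3 kcal/mol; toluene raises it by 0.2 kcal/mol: both count as about the same as in the gas phase. With SMD, acetonitrile raises the barrier by 0.1 kcal/mol; toluene raises it by 0.1 kcal/mol: both count as about the same as in the gas phase. The conductor-like model and SMD lie within 0.5 kcal/mol of each other in the barrier, for each solvent. The charges are IAO charges. The labelled atoms are C4, N1 and N7 of the chain and C5 and C6 of the triple bond as drawn: C4-C5 and N7-C6 form at them, and C4-N1, N1-N7 and C5-C6 change in order. The labelled atoms bear 0.13 e less charge, whatever its sign, at the transition state than at the reactant end of the path. Take 100 steps computed alike whose labelled atoms bear over 0.10 e less charge, signs aside, at the transition state: acetonitrile in the conductor-like model lowers the barrier in 31 of them, leaves it about the same in 37 and raises it in 32; this step is among the 37 with about the same barrier; in SMD acetonitrile leaves this step's barrier about the same.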